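`C[C:4](C)=[CH2:7].N[NH:6][CH2:8]O`

Two methyl groups sit on C4 of the alkene, and C7 at its other end is a methylene group. In the second molecule, a hydroxyl group and one hydrogen besides H8 sit on C8, and an amino group sits on N6 beside H6. The step as drawn is `C[C:4](C)=[CH2:7].N[NH:6][CH2:8]O>>C[CH:4](C)[CH3:7].N/[N:6]=[CH:8]\O`.

Sorted by what happens to the bonds, this step stands with steps that start from two molecules, from a public data set, recomputed alike, in which likewise two carbon-hydrogen bonds form, a carbon-hydrogen bond breaks, a hydrogen-nitrogen bond breaks, a carbon-nitrogen single bond becomes a double bond and a carbon-carbon double bond becomes a single bond. For the class it counts which bonds change and which of them share an atom, nothing else in the molecules; no member has more than 10 non-hydrogen atoms.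

What are the two molecules? The alkene is isobutene, with its double bond between C4 and C7. The partner is a hydrazine whose N6 carries a hydroxymethyl group built on C8.

Which bonds change? H8-C8 breaks and C4-H8 forms, carrying H8 from C8 to C4. H6-N6 breaks and C7-H6 forms, carrying H6 from N6 to C7. C8-N6 rises to a double bond and C4-C7 drops to a single bond. At the saddle point the reacting atoms form a ring of six atoms: C4, C7, H6, N6, C8 and H8.

What is new in the products? C4 now bears the former H8, C7 bears the former H6 and is a methyl group, and the alkene has become isobutane. The other product has its new double bond between N6 and C8.

Counted from the separated molecules: electronic energies, gas phase, geometries from B3LYP-D3(BJ)/def2-SVP throughout. From B3LYP/def2-SVP to B3LYP-D3(BJ)/def2-SVP this step's barrier goes from 38.9 kcal/mol to 32.6 kcal/mol: by -6.3 kcal/mol. The 62 steps of its class computed alike show -5.6 kcal/mol in the median for that change, eight of ten between -6.9 kcal/mol and -4.6 kcal/mol: this step lies inside that span. A next step of this class computed alike: its barrier at B3LYP/def2-SVP plus the class's median, give or take 1.3 kcal/mol, is what to expect at B3LYP-D3(BJ)/def2-SVP: it held in eight of ten or more of these steps. If nothing is added, this step's barrier at B3LYP/def2-SVP is 6.3 kcal/mol off the one at B3LYP-D3(BJ)/def2-SVP; with the median added the sum reads 33.3 kcal/mol and misses by 0.7 kcal/mol: within the allowance. This step is itself among the 62 steps counted.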